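Student: When a paper quotes a barrier for a ring like `CC1(N)OCO1` splitting into two carbonyl compounds, how much does that number depend on the level of theory?

Tutor: Let us start from the structures as drawn, and leave the energies until we know what the step does. The reactant, with labels `C[C:7]1(N)[O:4][CH2:9][O:1]1`, is a ring of four atoms: C7, O4, C9 and O1. C7 carries a methyl group and an amino group, and it is bonded to both ring oxygens. C9 is a methylene carbon, also bonded to both oxygens. The products are `C[C:7](N)=[O:4]` and `[O:1]=[CH2:9]`. Reading one side against the other, two ring bonds go: C7-O1 breaks and C9-O4 breaks. The two ring bonds that stay change their character: C7-O4 rises to a double bond in the amide, and C9-O1 rises to a double bond in the small aldehyde. At the saddle point the reacting atoms form a ring of four atoms, so every atom that takes part belongs to that ring, while the methyl and amino groups on C7 only look on.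

Now the questions. How high is the climb to that saddle point? And how does the number move when another level is applied to the same structures? One convention comes before any energy: unless something else is named, an energy here is an electronic energy at B3LYP-D3(BJ)/def2-SVP in the gas phase, and a barrier is counted from the minimum at the reactant end of the path. The saddle point and the minima on both sides of it were optimised at that level, and every other level is a single point on those geometries.

For the geometry's own level the calculation gives a barrier of 21.2 kcal/mol in electronic energy above the minimum at the reactant end of the path at B3LYP-D3(BJ)/def2-SVP in the gas phase. For the energy change across the step it gives a reaction energy of -18.3 kcal/mol in electronic energy between the minima at the two ends of the path at B3LYP-D3(BJ)/def2-SVP in the gas phase.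

Take the same functional with its dispersion term switched off. The calculation then gives a barrier of 21.6 kcal/mol in electronic energy above the minimum at the reactant end of the path at B3LYP/def2-SVP//B3LYP-D3(BJ)/def2-SVP in the gas phase. Put as a shift, at B3LYP-D3(BJ)/def2-SVP, in electronic energy, the D3(BJ) dispersion term moves the barrier, counted from the minimum at the reactant end of the path, by 0.4 kcal/mol, which counts as about the same.

Next come the two other functionals, each with its own basis set. For one of them the calculation gives a barrier of 25.2 kcal/mol in electronic energy above the minimum at the reactant end of the path at M06-2X/def2-TZVP//B3LYP-D3(BJ)/def2-SVP in the gas phase, and beside it stands a reaction energy of -12.4 kcal/mol in electronic energy between the minima at the two ends of the path at M06-2X/def2-TZVP//B3LYP-D3(BJ)/def2-SVP in the gas phase. Against the geometry's own level, going from B3LYP-D3(BJ)/def2-SVP to M06-2X/def2-TZVP//B3LYP-D3(BJ)/def2-SVP, in electronic energy in the gas phase, raises the barrier, counted from the minimum at the reactant end of the path, by 3.9 kcal/mol.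

For the remaining functional the calculation gives a barrier of 23.1 kcal/mol in electronic energy above the minimum at the reactant end of the path at ωB97M-V/def2-TZVP//B3LYP-D3(BJ)/def2-SVP in the gas phase, along with a reaction energy of -13.7 kcal/mol in electronic energy between the minima at the two ends of the path at ωB97M-V/def2-TZVP//B3LYP-D3(BJ)/def2-SVP in the gas phase. As for its shift, going from B3LYP-D3(BJ)/def2-SVP to ωB97M-V/def2-TZVP//B3LYP-D3(BJ)/def2-SVP, in electronic energy in the gas phase, raises the barrier, counted from the minimum at the reactant end of the path, by 1.9 kcal/mol.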